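`[H]/N=[CH:2]\[O:7]C.C[CH2:1]C`

Which bonds have to be made and which broken among C1, C2, H1 and O7? You read them off the reaction as drawn: `[H]/N=[CH:2]\[O:7]C.C[CH2:1]C>>[H]/N=[CH:2]\[CH:1](C)C.C[OH:7]`. A class here gathers steps in which the same bonds change; in this step a carbon-carbon bond forms, a hydrogen-oxygen bond forms, a carbon-hydrogen bond breaks and a carbon-oxygen bond breaks; its fellow members are steps that start from two molecules, from a public data set, recomputed here. The class takes in which changing bonds share an atom and leaves out all else in a structure; in size the members go up to 10 non-hydrogen atoms.

Take the labels one pair at a time. C1-C2 forms and H1-O7 forms, while C1-H1 breaks and C2-O7 breaks. What are the two molecules that carry these atoms? The one holding C2 and O7 is methyl formimidate, `[H]/N=[CH:2]\[O:7]C`. C2 carries one hydrogen, a double bond to a nitrogen with a hydrogen of its own, and a single bond to O7. O7 bears a methyl group on its other side. The partner is propane, `C[CH2:1]C`. C1 is its central carbon, with two methyl groups, H1 and a second hydrogen. Neither molecule bears a formal charge. Which atoms make up the ring at the saddle point? C1, C2, O7 and H1 form a ring of four atoms there, in that order. And what is new in the products? In the imine `[H]/N=[CH:2]\[CH:1](C)C`, the C1-C2 bond joins C2 to an isopropyl group, with C1 bearing C2 in place of H1. In methanol, `C[OH:7]`, O7 bears the former H1 in place of C2.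

In this class two molecules meet at the saddle point; level, geometries and harmonic frequencies: B3LYP-D3(BJ)/def2-SVP, gas phase; both barriers count from the separated molecules. No vibration is ever at rest; what all of them keep at absolute zero is the zero-point energy, and its change enters the barrier. A correction of -4.1 kcal/mol leads from this step's barrier of 81.7 kcal/mol in electronic energy to 77.6 kcal/mol with zero-point energy. -3.0 kcal/mol is the median correction over 71 of the class's steps, and -4.0 kcal/mol to -2.1 kcal/mol holds four in five of them; the step told here lies under that range. The rule to carry over: electronic barrier less 3.0 kcal/mol gives the barrier with zero-point energy, within 1.0 kcal/mol for at least four in five counted steps. Tried on this step: 81.7 kcal/mol with 3.0 kcal/mol taken off comes to 78.7 kcal/mol; the calculation gives 77.6 kcal/mol: 1.1 kcal/mol off, outside the margin.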